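What forms when acetyl nitrile oxide meets vinylcyclopropane, and how high is the barrier of that step?

The nitrile oxide is `CC(=O)[C:6]#[N+:3][O-:2]`. Its carbon C6 carries the acetyl group and is drawn with a triple bond to N3. N3 bears a formal positive charge and is joined by a single bond to O2, which bears a formal negative charge. The chain of C6, N3 and O2 therefore has two ends that can take up a new bond: C6 and O2. The alkene is `C1CC1[CH:7]=[CH2:4]`. Its double bond joins C7, which carries the cyclopropyl group and one hydrogen, to C4, a methylene end bearing two hydrogens. The cyclopropane ring next to C7 has three atoms and is drawn intact on both sides of the reaction, and the carbonyl of the acetyl group also stays as drawn.

The product as drawn is `CC(=O)[C:6]1=[N:3][O:2][CH2:4][C@H:7]1C1CC1`. Reading it atom by atom gives the connections: C6 is bonded to C7, O2 is bonded to C4, and the ring runs through C6, N3, O2, C4 and C7, five atoms in all. So the two ends of the chain have added across the two carbons of the alkene, C6 at the carbon with the cyclopropyl group and O2 at the methylene end. The carbon-nitrogen triple bond appears as a double bond in the product, and the carbon-carbon double bond appears as a single bond. The product carries no formal charges. The acetyl group stays on C6 and the cyclopropyl group stays on C7, so the two groups stand on neighbouring ring atoms, and C7 is a stereocentre. All of this happens in the same step, across a single transition state. At that saddle point the reacting atoms form a ring of five atoms.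

Energies are electronic, at B3LYP-D3(BJ)/def2-SVP; the barrier is counted from the complex of the two partners; each number in a solvent rests on single points at the gas-phase geometries and is set against the gas phase; 0.5 kcal/mol or less counts as about the same. For the closing of this ring the calculation finds a barrier of 14.5 kcal/mol in the gas phase. For acetonitrile, the conductor-like model raises the barrier by 0.1 kcal/mol; SMD raises it by 0.3 kcal/mol: both count as about the same as in the gas phase. For toluene, the conductor-like model leaves the barrier unchanged to the tenth of a kcal/mol; SMD raises it by 0.4 kcal/mol: both count as about the same as in the gas phase. In the conductor-like model the barrier comes out about the same in acetonitrile and in toluene: 0.1 kcal/mol apart. The charges are IAO charges. The labelled atoms are C6, N3 and O2 of the nitrile oxide and C7 and C4 of the alkene: C6-C7 and O2-C4 form, C6-N3 drops to a double bond, C7-C4 drops to a single bond, and N3-O2 is drawn single on both sides. At the transition state the labelled atoms bear 0.25 e less charge, signs aside, than at the reactant end of the path. Of every 100 steps computed alike whose labelled atoms bear over 0.10 e less charge, signs aside, at the transition state, acetonitrile in the conductor-like model lowers the barrier in 31, leaves it about the same in 36 and raises it in 33: this step is one of the 36 with about the same barrier; in SMD acetonitrile leaves this step's barrier about the same.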